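Look at the step on the board: `CC[C:4]1=[C:3](Cl)[CH2:2][O:7][C:9](=O)[CH2:1]1>>CC[C:4]([C:3](Cl)=[CH2:2])=[CH2:1].O=[C:9]=[O:7]`. Start with the reactant, `CC[C:4]1=[C:3](Cl)[CH2:2][O:7][C:9](=O)[CH2:1]1`. Its ring has six members. What sits on it? C4 carries the ethyl group, C3 next door carries the chlorine, and the ring double bond joins these two atoms. C2 and C1 are the methylene carbons, one on each side of that double bond. C2 is bonded to the ring oxygen O7, and C1 is bonded to the carbonyl carbon C9, so O7 and C9 belong to the ester group.

What has to change? C1-C9 breaks and C2-O7 breaks, two bonds in all. C1-C4 rises to a double bond, C3-C2 rises to a double bond, and C4-C3 drops to a single bond. O7-C9 gains double-bond character as the fragment leaves.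

As drawn, from left to right, this step is a retro-hetero-Diels-Alder loss of carbon dioxide from a 3,6-dihydro-2-pyranone to a diene.

How high is the barrier, and is that one number or several? You need a convention before you can say: unless something else is named, an energy here is an electronic energy at ωB97M-V/def2-TZVP on geometries from B3LYP-D3(BJ)/def2-SVP in the gas phase, and a barrier is counted from the reactant at its lowest located minimum. On that footing the calculation gives a 45.3 kcal/mol barrier in electronic energy above the reactant at its lowest located minimum at ωB97M-V/def2-TZVP//B3LYP-D3(BJ)/def2-SVP in the gas phase.

Now walk from one kind of energy to the next. What does the zero-point motion do? You arrive at a 43.0 kcal/mol barrier in electronic energy with zero-point energy above the reactant at its lowest located minimum at ωB97M-V/def2-TZVP//B3LYP-D3(BJ)/def2-SVP in the gas phase. The next rung on the ladder is the enthalpy. Here you find a 42.9 kcal/mol barrier in enthalpy above the reactant at its lowest located minimum at ωB97M-V/def2-TZVP//B3LYP-D3(BJ)/def2-SVP in the gas phase.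

The free energy of activation is the difference in Gibbs free energy between the saddle point and the reactant, the quantity that enters a rate through transition state theory. Its plain form comes out as a 44.0 kcal/mol barrier in free energy (harmonic, 1 atm) above the reactant at its lowest located minimum at ωB97M-V/def2-TZVP//B3LYP-D3(BJ)/def2-SVP in the gas phase. What about the low modes? Their treatment brings you to a 43.4 kcal/mol barrier in free energy (low modes after Grimme, 1 atm) above the reactant at its lowest located minimum at ωB97M-V/def2-TZVP//B3LYP-D3(BJ)/def2-SVP in the gas phase. And the standard state? The step then shows a 43.4 kcal/mol barrier in free energy (low modes after Grimme, 1 M) above the reactant at its lowest located minimum at ωB97M-V/def2-TZVP//B3LYP-D3(BJ)/def2-SVP in the gas phase, beside a 44.0 kcal/mol barrier in free energy (harmonic, 1 M) above the reactant at its lowest located minimum at ωB97M-V/def2-TZVP//B3LYP-D3(BJ)/def2-SVP in the gas phase.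

Next, keep the geometries and change the method. Here are the values side by side: the barrier in electronic energy above the reactant at its lowest located minimum in the gas phase, always with the saddle point and the minima on both sides as optimised at B3LYP-D3(BJ)/def2-SVP, comes to 39.9 kcal/mol at B3LYP-D3(BJ)/def2-SVP, 40.6 kcal/mol at B3LYP/6-31G(d), 45.9 kcal/mol at M06-2X/6-311+G(d,p), 48.6 kcal/mol at M06-2X/6-31G(d) and 45.3 kcal/mol at ωB97M-V/def2-TZVP. Now take the shifts one at a time. In electronic energy in the gas phase, the change from B3LYP-D3(BJ)/def2-SVP to B3LYP/6-31G(d)//B3LYP-D3(BJ)/def2-SVP moves the barrier, counted from the reactant at its lowest located minimum, by 0.8 kcal/mol, which counts as about the same. Then, in electronic energy in the gas phase, the change from B3LYP-D3(BJ)/def2-SVP to M06-2X/6-311+G(d,p)//B3LYP-D3(BJ)/def2-SVP raises the barrier, counted from the reactant at its lowest located minimum, by 6.0 kcal/mol. And in electronic energy in the gas phase, the change from B3LYP-D3(BJ)/def2-SVP to M06-2X/6-31G(d)//B3LYP-D3(BJ)/def2-SVP raises the barrier, counted from the reactant at its lowest located minimum, by 8.7 kcal/mol.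

Last, surround the molecule with a continuum. What happens to the climb? Going from the gas phase to a conductor-like polarizable continuum model of acetonitrile at B3LYP-D3(BJ)/def2-SVP, in electronic energy, lowers the barrier, counted from the reactant at its lowest located minimum, by 2.6 kcal/mol, and going from the gas phase to the SMD (solvation model based on density) continuum model of acetonitrile at B3LYP-D3(BJ)/def2-SVP, in electronic energy, lowers the barrier, counted from the reactant at its lowest located minimum, by 2.0 kcal/mol. Take a second solvent and you get two further answers. Going from the gas phase to a conductor-like polarizable continuum model of toluene at B3LYP-D3(BJ)/def2-SVP, in electronic energy, lowers the barrier, counted from the reactant at its lowest located minimum, by 1.3 kcal/mol, and going from the gas phase to the SMD (solvation model based on density) continuum model of toluene at B3LYP-D3(BJ)/def2-SVP, in electronic energy, moves the barrier, counted from the reactant at its lowest located minimum, by 0.6 kcal/mol, which counts as about the same.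

Where does the step lead? The calculation closes the path with a reaction energy in electronic energy between the minima at the two ends of the path at B3LYP-D3(BJ)/def2-SVP in the gas phase that comes to 0.2 kcal/mol. Beside it stands a reaction energy in electronic energy between the minima at the two ends of the path at ωB97M-V/def2-TZVP//B3LYP-D3(BJ)/def2-SVP in the gas phase that comes to 0.3 kcal/mol.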